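`[N-:2]=[N+:3]=[O:6].CC(C)(C)O/[CH:1]=[CH:5]/C`

Student: Nitrous oxide meets an alkene here and one ring comes out. What should I read off the two sides, and what number goes with the step?

Tutor: Start with the ring of atoms in which the bonds change, C1, O6, N3, N2 and C5, and find it in the equation: `[N-:2]=[N+:3]=[O:6].CC(C)(C)O/[CH:1]=[CH:5]/C>>CC(C)(C)O[C@@H:1]1[O:6][N:3]=[N:2][C@H:5]1C`

The step drawn here, read from left to right, is a 1,3-dipolar cycloaddition of nitrous oxide to an alkene.

The left side holds two molecules. `[N-:2]=[N+:3]=[O:6]` is the nitrous oxide, a chain of three atoms with N3 in the middle, a formal negative charge on N2 at one end, a formal positive charge on N3, and O6 at the other end. `CC(C)(C)O/[CH:1]=[CH:5]/C` is the alkene, with C1 and C5 as its doubly bonded carbons. C1 carries a tert-butoxy group through that group's oxygen, and C5 carries a methyl group; these two groups stand trans across the double bond as drawn. The right side holds one neutral molecule, `CC(C)(C)O[C@@H:1]1[O:6][N:3]=[N:2][C@H:5]1C`, whose ring has five atoms.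

Two bonds are new on the product side: O6-C1 forms at the carbon with the tert-butoxy group, and N2-C5 forms at the carbon with the methyl group. O6-N3 drops to a single bond, and C1-C5 drops to a single bond. No bond is lost outright. The formal charges on N2 and N3 are gone from the drawing. C1 and C5 are stereocentres in the product, each with its configuration drawn.

Geometries, harmonic frequencies and energies are all computed at B3LYP-D3(BJ)/def2-SVP in the gas phase; each reaction energy is the difference between the separate, relaxed molecules of the two sides: what the product side has, less what the reactant side has; in this class two molecules become one; each species counts as an ideal gas at 1 atm, 298.15 K. A correction of +15.1 kcal/mol leads from this step's reaction energy of -13.2 kcal/mol in electronic energy to 1.9 kcal/mol in free energy. By itself the entropy term is +13.1 kcal/mol: of two molecules' translation and rotation only one molecule's is left in the product; zero-point energy and thermal enthalpy make up the other +2.0 kcal/mol of the correction. Taking every class together, over 22,021 computed steps in which two molecules become one, none larger than 28 non-hydrogen atoms, the corrections centre on a median of +18.1 kcal/mol, with four in five between +16.1 kcal/mol and +19.7 kcal/mol; for a similar step of a class not counted here: add 18.1 kcal/mol to its electronic reaction energy; margin 2.0 kcal/mol. That margin comes from the classes counted, most of them cycloadditions, and does not hold for every class: many steps that join two molecules add only about 15 kcal/mol. Among 152 counted steps of this class the median correction is +14.3 kcal/mol; +13.6 kcal/mol to +15.3 kcal/mol holds four in five; this step lies inside that range. On a further step of the class the estimate of the reaction energy in free energy is its electronic reaction energy plus 14.3 kcal/mol, give or take 1.0 kcal/mol (how far that range reaches from its median); it is the correction's spread that the margin measures: how accurate the reaction energy is at this level is another matter. Here the rule by the count of molecules yields 4.9 kcal/mol and the calculation 1.9 kcal/mol: a gap of 3.0 kcal/mol, outside that rule's margin of 2.0 kcal/mol. Worked with the class's median, -13.2 kcal/mol plus 14.3 kcal/mol comes to 1.1 kcal/mol, 0.8 kcal/mol from the computed 1.9 kcal/mol, inside the class's margin of 1.0 kcal/mol; of the two the class's rule lands nearer. On the same geometries ωB97M-V/def2-TZVP gives this step an electronic reaction energy of -18.6 kcal/mol. In free energy that makes -3.5 kcal/mol, so the sign there depends on the level.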